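What sits on the reacting atoms, straight off the drawing: `COC(=O)[C:8]1=[C:9](c2ccccc2)[CH2:1][C:2](=O)[O:5][CH2:3]1>>COC(=O)[C:8]([C:9](c1ccccc1)=[CH2:1])=[CH2:3].O=[C:2]=[O:5]`. As drawn, from left to right, this step is a retro-hetero-Diels-Alder loss of carbon dioxide from a 3,6-dihydro-2-pyranone to a diene.

The reactant is a six-membered ring of five carbons and one oxygen, running C8, C9, C1, C2, O5, C3 and back to C8. C8 and C9 share the one carbon-carbon double bond of the ring. C8 bears the methyl ester group outside the ring, and C9 bears the phenyl group. Neither group takes part in the bond changes; each stays on its carbon. C1 is a methylene carbon sitting between C9 and C2, and C3 is a methylene carbon sitting between C8 and O5. C2 is the carbonyl carbon of the ring: it holds its outer oxygen by a double bond and has single bonds to O5 and C1. O5 is the ring oxygen, singly bonded to C2 and C3. No hydrogen changes its carbon in this step.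

Two ring bonds break: C1-C2 and C3-O5. Those two cuts open the ring into two molecules. O5-C2 rises to a double bond, and C2 now bears two doubly bonded oxygens as carbon dioxide. The other four ring carbons make up the diene. C1-C9 rises to a double bond, with C1 as a methylene end on the phenyl-bearing carbon. C8-C3 rises to a double bond, with C3 as a methylene end on the ester-bearing carbon. C9-C8 drops to a single bond and links the two new double bonds.

Both barriers are electronic energies in the gas phase, counted from the reactant at its lowest located minimum, on geometries from B3LYP-D3(BJ)/def2-SVP. Between B3LYP-D3(BJ)/def2-SVP and ωB97M-V/def2-TZVP this step's barrier moves by +5.7 kcal/mol: from 38.8 kcal/mol to 44.5 kcal/mol. For that change the class's median is +5.8 kcal/mol over 476 steps computed alike; eight of ten lie between +4.9 kcal/mol and +7.3 kcal/mol; this step lies inside that span. What to allow for on a next step of this class computed alike: 1.5 kcal/mol around the barrier at B3LYP-D3(BJ)/def2-SVP with the class's median added, as in eight of ten or more of these steps. Held against this step: the sum, 44.6 kcal/mol, lies 0.1 kcal/mol from the barrier at ωB97M-V/def2-TZVP, 44.5 kcal/mol: inside the allowance.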